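Notes to self on the fork between a nitrone and an enol ether, starting from the drawings. `CC(C)(C)[N+:5](=[CH2:7])[O-:8]` has a tert-butyl group on N5, and N5 carries the formal positive charge. Next to N5 stand C7, a bare methylene end, and O8, which carries the formal negative charge. `CO[CH:1]=[CH2:2]` has a methoxy group on C1, while C2 at the other end of the double bond carries hydrogens alone. Any ring made here takes C7, N5 and O8 from one partner and C1 and C2 from the other: five atoms.

The fork lies in which end meets which. One way is drawn as `CC(C)(C)[N+:5](=[CH2:7])[O-:8].CO[CH:1]=[CH2:2]>>CO[C@H:1]1[CH2:7][N:5](C(C)(C)C)[O:8][CH2:2]1`. Here C7-C1 and O8-C2 form, and the methoxy-bearing carbon is bonded to C7 in the ring. The other way is drawn as `CC(C)(C)[N+:5](=[CH2:7])[O-:8].CO[CH:1]=[CH2:2]>>CO[C@@H:1]1[O:8][N:5](C(C)(C)C)[CH2:7][CH2:2]1`. Here C7-C2 and O8-C1 form, and C1 carries two oxygens in the ring, O8 and the methoxy oxygen. On both ways C7-N5 drops to a single bond, and C1-C2 drops to a single bond. Each way also comes under two names, endo and exo, with methoxy as the reference group on the alkene. That makes four paths: exo and endo substituted carbon at carbon, exo and endo substituted carbon at oxygen.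

What should the structures alone say about the barriers? The forecaster reasoned that the methoxy group would make the alkene electron-rich. It reasoned that the filled alkene orbital would be polarized toward C2 and that the empty nitrone orbital would be largest on C7. The forecaster expected that C7-C2 would form best, with O8 left to bond to C1. It thought that two oxygens on one carbon would be a stabilizing arrangement. The forecaster expected that the two paths with the substituted carbon at carbon would fight that polarization and that they would sit clearly above the other two. It argued that an endo methoxy group would come close to the tert-butyl group. The forecaster expected that exo would lie below endo in each pair.

What follows is electronic energy at ωB97M-V/def2-TZVP on geometries from B3LYP-D3(BJ)/def2-SVP in the gas phase, with each barrier counted from the separated molecules, wherever nothing else is named. On the sequence of the four: the blind forecast that the barriers would rise in the order the exo substituted carbon at oxygen path, the endo substituted carbon at oxygen path, the exo substituted carbon at carbon path and the endo substituted carbon at carbon path does not hold: in rising order of the barrier in electronic energy above the separated molecules at ωB97M-V/def2-TZVP//B3LYP-D3(BJ)/def2-SVP in the gas phase: the exo substituted carbon at oxygen path, 11.4 kcal/mol; the endo substituted carbon at oxygen path, 13.7 kcal/mol; the endo substituted carbon at carbon path, 19.1 kcal/mol; the exo substituted carbon at carbon path, 20.7 kcal/mol.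

Now the transition states, with five reacting atoms in a ring on all four paths. By bond order is meant the Wiberg bond order in the IAO basis, by charge the IAO charge, at B3LYP-D3(BJ)/def2-SVP. For the pair that makes C7-C1 and O8-C2, the optimised structures have 2.07 Å for C7-C1 and 2.06 Å for O8-C2 at the transition state of the exo substituted carbon at carbon path and 2.11 Å for C7-C1 and 2.08 Å for O8-C2 at the transition state of the endo substituted carbon at carbon path. Their position on the path: the transition state of the exo substituted carbon at carbon path is central, and the transition state of the endo substituted carbon at carbon path is central. For the pair that makes C7-C2 and O8-C1, the calculation has 2.12 Å for C7-C2 and 2.22 Å for O8-C1 at the transition state of the endo substituted carbon at oxygen path and 2.10 Å for C7-C2 and 2.24 Å for O8-C1 at the transition state of the exo substituted carbon at oxygen path. Here the transition state of the endo substituted carbon at oxygen path is early, and the transition state of the exo substituted carbon at oxygen path is early.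

Back to the pair that shares C7-C2 and O8-C1: the exo substituted carbon at oxygen path is favoured over the endo substituted carbon at oxygen path, of the paths computed. The barrier in electronic energy above the separated molecules at ωB97M-V/def2-TZVP//B3LYP-D3(BJ)/def2-SVP in the gas phase of the exo substituted carbon at oxygen path lies 2.3 kcal/mol below that of the endo substituted carbon at oxygen path. Across the fork, the barrier in electronic energy above the separated molecules at ωB97M-V/def2-TZVP//B3LYP-D3(BJ)/def2-SVP in the gas phase of the exo substituted carbon at oxygen path lies 7.7 kcal/mol below that of the endo substituted carbon at carbon path. The four barriers span a range of 9.3 kcal/mol between the lowest and the highest value of the barrier in electronic energy above the separated molecules at ωB97M-V/def2-TZVP//B3LYP-D3(BJ)/def2-SVP in the gas phase in the series.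

Next, the charges. O8 makes a new bond on all four paths, to C2 on two of them and to C1 on the other two. In rising order of the charge on O8 at the transition state: the exo substituted carbon at oxygen path, -0.52 e; the endo substituted carbon at oxygen path, -0.49 e; the exo substituted carbon at carbon path, -0.43 e, and the endo substituted carbon at carbon path, -0.42 e, about the same. At C1, the calculation has 0.12 e on C1 at the transition state of the exo substituted carbon at oxygen path and 0.11 e on C1 at the transition state of the endo substituted carbon at oxygen path. The same atom carries 0.03 e on C1 at the transition state of the exo substituted carbon at carbon path and 0.02 e on C1 at the transition state of the endo substituted carbon at carbon path. Does the charge on O8 go along with the barrier here?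

Among the four paths, in every pair that differs in both, the lower barrier in electronic energy above the separated molecules at ωB97M-V/def2-TZVP//B3LYP-D3(BJ)/def2-SVP in the gas phase goes with the more negative charge on O8 at the transition state; in one further pair the barrier differs though that charge does not.

The ring products come next. In rising order of the reaction energy in electronic energy between the separate, relaxed molecules of the two sides at ωB97M-V/def2-TZVP//B3LYP-D3(BJ)/def2-SVP in the gas phase: the endo substituted carbon at oxygen path, -36.2 kcal/mol, and the exo substituted carbon at oxygen path, -36.2 kcal/mol, about the same; the exo substituted carbon at carbon path, -26.9 kcal/mol, and the endo substituted carbon at carbon path, -26.5 kcal/mol, about the same. Does the reaction energy go along with the barrier here?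

Among the four paths, in every pair that differs in both, the lower barrier in electronic energy above the separated molecules at ωB97M-V/def2-TZVP//B3LYP-D3(BJ)/def2-SVP in the gas phase goes with the lower reaction energy between the separate, relaxed molecules of the two sides; in two further pairs the barrier differs though the reaction energy does not.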